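What the forecaster could see: the structures, the bonds that change, the level, the medium and what was asked. What it could not see: any number from the calculation.

The step as drawn: `N1([C:5](=[O:6])[O:3][C:7](C)(C)[CH3:8])c2c(C(NC3CC3)=O)cnn2C[C@H]1c1ccccc1>>C[C:7](=[CH2:8])C.c1(ccccc1)[C@H]1N([C:5]([OH:6])=[O:3])c2n(ncc2C(NC2CC2)=O)C1`

The reaction is a loss of isobutene from a tert-butyl carbamate.

Reading the drawing, C7 is the central carbon of the tert-butyl group, bonded to O3, to C8 and to two further methyl carbons. H8 sits on C8. O3 links C7 to the carbamate carbon C5, which also carries the carbonyl oxygen O6 and the ring nitrogen. That nitrogen belongs to a five-membered ring fused to a pyrazole, and the pyrazole carries a cyclopropyl amide group. In the products, C7 and C8 are joined by a double bond, O3 is the carbonyl oxygen on C5, and O6 bears the former H8. O6-H8 forms, while C7-O3 and C8-H8 break. C5-O6 becomes single, and O3-C5 and C7-C8 each rise to a double bond.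

The forecaster pictured C7-O3 heterolysing well ahead of the proton transfer. It expected a saddle point like a tert-butyl cation held against a carbamate anion. The forecaster reasoned that the alkyl substituents on C7 would stabilise the positive charge, so C7-O3 should be very long at the transition state. It expected C8-H8 to be only moderately stretched because the cation-like methyl group should be acidic.

For the barrier, the forecaster judged the pyrazole ring to be electron-poor, and it reasoned that the nitrogen on C5 would donate less to the carbonyl than a simple alkyl amine nitrogen. That should make the carbamate a somewhat better leaving group, while the less electron-rich carbonyl oxygen should be a slightly poorer base. The net effect should be a small lowering of the barrier. A weak contact from the amide group to the carbamate might be partly lost, and that should offset some of this. In the gas phase nothing would stabilise the ion-pair character, and the forecaster thought that this would keep the barrier from dropping.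

The origin of the energies and structures is a neural network potential, OrbMol v2. The potential mimics ωB97M-V with def2-TZVPD. A small network taught on like steps at the potential's target DFT level adjusted the electronic energies and left the geometries unchanged.

The zero is the minimum at the start of the path, in gas-phase electronic energy.

The step comes out at an activation barrier of 40.1 kcal/mol. The blind forecast of 38.0 kcal/mol for the barrier proved 2.1 kcal/mol too low. For the overall step the computation returns a 14.3 kcal/mol reaction energy between the minima at either end, with the products together as one complex. The barrier rests on one initial conformer.

On to the bonds. The optimised structures have C7-O3 at 1.47 Å at the reactant end and C7-O3 measuring 2.32 Å at the transition state. The guess of 2.35 Å for C7-O3 proved 0.03 Å too long.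

Bond orders are of Wiberg's kind, from GFN2-xTB.

That same bond shows a C7-O3 bond order of 0.12 in the transition state. Around the carbamate carbon there is a C5-O6 bond order of 1.34 and an O3-C5 bond order of 1.49. The alkene bond comes with a C7-C8 bond order of 1.39.

The new bond shows an O6-H8 bond order of 0.28. Its geometry gives O6-H8 at 1.41 Å in the transition structure and O6-H8 measuring 0.98 Å at the product end.

C8-H8 remains, with a C8-H8 bond order of 0.53 at the saddle. In the geometries one finds C8-H8 of length 1.09 Å at the reactant end of the path and C8-H8 measuring 1.26 Å in the transition structure. The forecast of 1.28 Å for C8-H8 was 0.02 Å too long. Zero-point energy is left out of the electronic energies, and a hydrogen moves in this step.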